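One bond forms and two break in `FC(F)(F)c1cccc[n:9]1.[CH2:1]1[O:4][O:3]1>>FC(F)(F)c1cccc[n+:9]1[O-:4].[CH2:1]=[O:3]`: N9-O4 forms, O4-O3 and O4-C1 break. The step drawn here, read from left to right, is an oxidation of a pyridine at nitrogen to its N-oxide by a dioxirane. Reading the drawing: the oxidant is a three-membered ring of one carbon and two oxygens, and the pyridine carries its trifluoromethyl group on the ring carbon next to the nitrogen. O4 ends up on N9, with the formal negative charge on O4 and the formal positive charge on N9. C1 and O3 stay bonded and leave as a molecule of their own, and O3-C1 rises to a double bond. One saddle point, then, but what do I write down as its barrier? Which kind of energy do I quote, and where does the count start?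

For these notes, what follows is electronic energy at ωB97M-V/def2-TZVP on geometries from B3LYP-D3(BJ)/def2-SVP in the gas phase, with each barrier counted from the separated molecules, wherever nothing else is named. On that footing the saddle point stands at a 26.5 kcal/mol barrier at ωB97M-V/def2-TZVP//B3LYP-D3(BJ)/def2-SVP in the gas phase, in electronic energy, above the separated molecules.

Now the kinds of energy, one at a time. Zero-point energy is the vibrational energy a molecule keeps even in its lowest vibrational state. With that term in, the saddle point comes out at a 26.6 kcal/mol barrier at ωB97M-V/def2-TZVP//B3LYP-D3(BJ)/def2-SVP in the gas phase, in electronic energy with zero-point energy, above the separated molecules. Enthalpy puts it at a 26.4 kcal/mol barrier at ωB97M-V/def2-TZVP//B3LYP-D3(BJ)/def2-SVP in the gas phase, in enthalpy, above the separated molecules. Free energy is the next entry, with a 38.0 kcal/mol barrier at ωB97M-V/def2-TZVP//B3LYP-D3(BJ)/def2-SVP in the gas phase, in free energy (harmonic, 1 atm), above the separated molecules. Then the low modes, whose treatment gives a 38.4 kcal/mol barrier at ωB97M-V/def2-TZVP//B3LYP-D3(BJ)/def2-SVP in the gas phase, in free energy (low modes after Grimme, 1 atm), above the separated molecules. The standard state is the last switch on this line. With the harmonic treatment it gives a 36.1 kcal/mol barrier at ωB97M-V/def2-TZVP//B3LYP-D3(BJ)/def2-SVP in the gas phase, in free energy (harmonic, 1 M), above the separated molecules. The low-mode treatment then gives a 36.5 kcal/mol barrier at ωB97M-V/def2-TZVP//B3LYP-D3(BJ)/def2-SVP in the gas phase, in free energy (low modes after Grimme, 1 M), above the separated molecules.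

Now where does the count begin? Moving the start of the count, the saddle point stands at a 31.7 kcal/mol barrier at ωB97M-V/def2-TZVP//B3LYP-D3(BJ)/def2-SVP in the gas phase, in electronic energy, above the complex of the two partners. The harmonic counterpart is a 33.9 kcal/mol barrier at ωB97M-V/def2-TZVP//B3LYP-D3(BJ)/def2-SVP in the gas phase, in free energy (harmonic, 1 atm), above the complex of the two partners. The low-mode counterpart is a 32.6 kcal/mol barrier at ωB97M-V/def2-TZVP//B3LYP-D3(BJ)/def2-SVP in the gas phase, in free energy (low modes after Grimme, 1 atm), above the complex of the two partners. How far apart do the two zeros lie? Counted from the complex of the two partners the barrier in electronic energy at B3LYP-D3(BJ)/def2-SVP in the gas phase is 7.6 kcal/mol higher than counted from the separated molecules. The depth of the complex is no sharp number here: in a double-zeta basis close partners borrow each other's basis functions, and that lowers both the complex and the transition state by a few kcal/mol against the separated molecules.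

Where does the step lead? The path has a reaction energy of -25.4 kcal/mol at ωB97M-V/def2-TZVP//B3LYP-D3(BJ)/def2-SVP in the gas phase, in electronic energy, between the minima at the two ends of the path. The step shows a reaction energy of -32.7 kcal/mol at B3LYP-D3(BJ)/def2-SVP in the gas phase, in electronic energy, between the minima at the two ends of the path.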